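Start with what is drawn: `CN(C)C(=O)[C:2]1=[CH:7][CH2:1]N(C)[CH2:9]1>>CN(C)C(=O)[c:2]1[cH:7][cH:1]n(C)[cH:9]1.[H][H]`. The ring has five atoms. A methyl group sits on the ring nitrogen, and the dimethylamide group sits on C2, one end of the ring double bond. C7 is the other end of that double bond. C1 and C9 are the two ring carbons bonded to the nitrogen, and each carries one of the hydrogens that leave: H1 on C1 and H9 on C9. C9 is bonded directly to C2, the carbon with the amide, while C1 is bonded to C7.

As drawn, from left to right, this step is a loss of dihydrogen from a five-membered ring (a 1,4-elimination across the ring).

Two bonds break, H1-C1 and C9-H9, and one forms, H1-H9. In the ring, C1-C7 and C2-C9 gain double-bond character, and C7-C2 drops to a single bond.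

How high is the saddle point for this change? From which starting point is that height taken, and does the figure move with the method used? One saddle point can carry several numbers, all of them called the barrier.

To set the terms, unless something else is named, an energy here is an electronic energy at ωB97M-V/def2-TZVP on geometries from B3LYP-D3(BJ)/def2-SVP in the gas phase, and a barrier is counted from the reactant at its lowest located minimum. For this ring, the calculation arrives at a barrier of 47.2 kcal/mol in electronic energy above the reactant at its lowest located minimum at ωB97M-V/def2-TZVP//B3LYP-D3(BJ)/def2-SVP in the gas phase.

A one-molecule step has no partner to separate from, yet it still offers two places to start. One is the lowest minimum the reactant has. The other is the minimum that the path itself reaches at its reactant end. The second start gives a barrier of 47.2 kcal/mol in electronic energy above the minimum at the reactant end of the path at ωB97M-V/def2-TZVP//B3LYP-D3(BJ)/def2-SVP in the gas phase.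

Now keep the geometries and change only the way the energy is worked out. What becomes of the figure? On the geometries optimised at B3LYP-D3(BJ)/def2-SVP, the saddle point's and those of the minima on both sides, the barrier in electronic energy above the reactant at its lowest located minimum in the gas phase comes to 44.7 kcal/mol at B3LYP-D3(BJ)/def2-SVP, 49.2 kcal/mol at M06-2X/6-31G(d), 47.9 kcal/mol at M06-2X/def2-TZVP and 47.2 kcal/mol at ωB97M-V/def2-TZVP.

Two of these can be set directly beside the method that produced the geometries. Set against B3LYP-D3(BJ)/def2-SVP, M06-2X/6-31G(d)//B3LYP-D3(BJ)/def2-SVP raises the barrier, counted from the reactant at its lowest located minimum, by 4.5 kcal/mol, both in electronic energy in the gas phase. Next, set against B3LYP-D3(BJ)/def2-SVP, M06-2X/def2-TZVP//B3LYP-D3(BJ)/def2-SVP raises the barrier, counted from the reactant at its lowest located minimum, by 3.2 kcal/mol, both in electronic energy in the gas phase.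

Where does the step lead? It ends at the ring `CN(C)C(=O)c1ccn(C)c1` and a molecule of `[H][H]`. For the whole step, the calculation has a reaction energy in electronic energy between the minima at the two ends of the path at ωB97M-V/def2-TZVP//B3LYP-D3(BJ)/def2-SVP in the gas phase that comes to 3.5 kcal/mol. Beside it stands a reaction energy in electronic energy between the minima at the two ends of the path at B3LYP-D3(BJ)/def2-SVP in the gas phase that comes to 1.8 kcal/mol.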